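Before any calculation, what is there to go on? A forecaster sees the drawn structures and the bonds that change, and it sees no energy, no distance and no bond order. The reaction as drawn is `c1cc([C@@H:5]([CH:4]=[CH2:9])[S:1][C:8]#[N:2])ccn1>>c1cc(/[CH:5]=[CH:4]\[CH2:9][N:2]=[C:8]=[S:1])ccn1`. As drawn, from left to right, this step is a [3,3]-sigmatropic rearrangement of an allylic cyanate or thiocyanate to an isocyanate or isothiocyanate.

What can be read off the drawing? C5 carries the pyridine ring, the vinyl group and S1. S1 is joined to C8, and C8 ends in N2, so the cyano group hangs from sulfur. In the product N2-C9 forms and S1-C5 breaks. The drawing shows more: C4-C9 drops to a single bond, C5-C4 rises to a double bond, N2-C8 drops from a triple to a double bond, and C8-S1 rises to a double bond.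

Three things must then be estimated: the height of the barrier, the lengths of the two changing bonds and the position of the transition state. The forecaster reasoned that the pyridine ring on C5 would delocalize the deficiency developing as S1-C5 stretched. It reasoned that the product would gain conjugation between the new double bond and the ring. The forecaster judged that the transition state would be central. The forecaster thought the thiocyanate group a good leaving group and the cyano nitrogen a modest nucleophile; it inferred that both partial bonds would be long. S1-C5 should be stretched beyond its normal length, and N2-C9 should still be long. The forecaster expected the barrier to lie below that of a hydrocarbon shift because of the heteroatoms and the pyridine ring.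

Is there a saddle point at all? The optimised structure has a single imaginary frequency of 242i cm-1. And what stretches in that mode? N2-C9 makes up 73% of the stretching of the two forming and breaking bonds in the imaginary mode, and S1-C5 makes up 27% of the stretching of the two forming and breaking bonds in the imaginary mode.

How long are the two bonds there? For the bond that breaks, the path opens with an S1-C5 distance of 1.89 Å at the reactant end of the path and arrives at an S1-C5 distance of 2.65 Å at the transition state. The forecast of 2.45 Å for S1-C5 turned out 0.20 Å too short. The bond that forms ends the path with an N2-C9 distance of 1.44 Å at the product end of the path, and on the way there the structure shows an N2-C9 distance of 2.23 Å at the transition state. The forecast of 2.15 Å for N2-C9 turned out 0.08 Å too short, which counts as a hit.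

What does it cost to reach that structure? An energy means nothing until its terms are fixed. What follows is electronic energy at ωB97M-V/def2-TZVP on geometries from B3LYP-D3(BJ)/def2-SVP in the gas phase, with each barrier counted from the reactant at its lowest located minimum, wherever nothing else is named. Does the answer hang on the functional? One set of structures, the saddle point and the minima on both sides as optimised at B3LYP-D3(BJ)/def2-SVP, gives a barrier in electronic energy above the reactant at its lowest located minimum in the gas phase of 15.6 kcal/mol at B3LYP-D3(BJ)/def2-SVP, 24.6 kcal/mol at M06-2X/6-311+G(d,p), 23.7 kcal/mol at M06-2X/6-31G(d), 24.5 kcal/mol at ωB97X-D/6-311+G(d,p) and 26.3 kcal/mol at ωB97M-V/def2-TZVP. The blind forecast of 24.0 kcal/mol for the barrier in electronic energy above the reactant at its lowest located minimum at ωB97M-V/def2-TZVP//B3LYP-D3(BJ)/def2-SVP in the gas phase turned out 2.3 kcal/mol too low.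

What lies at the far end of the path? The step comes to a reaction energy of -5.9 kcal/mol at ωB97M-V/def2-TZVP//B3LYP-D3(BJ)/def2-SVP in the gas phase, in electronic energy, between the reactant and the product, each at its lowest located minimum.

What does a continuum medium do to the barrier? The barrier, counted from the reactant at its lowest located minimum, moves by 1.0 kcal/mol on the way from the gas phase into the SMD (solvation model based on density) continuum model of acetonitrile, at B3LYP-D3(BJ)/def2-SVP, in electronic energy: the two values count as about the same. For the other solvent, the barrier, counted from the reactant at its lowest located minimum, moves by 0.2 kcal/mol on the way from the gas phase into a conductor-like polarizable continuum model of toluene, at B3LYP-D3(BJ)/def2-SVP, in electronic energy: the two values count as about the same.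

One question remains: how far has each bond travelled at the saddle point? Bond orders are Wiberg bond orders in the IAO basis and charges are IAO charges, at B3LYP-D3(BJ)/def2-SVP. The path has a single stage, and along the path S1-C5 changes before N2-C9. The two reacting bonds stand with an N2-C9 bond order of 0.26 at the transition state and an S1-C5 bond order of 0.29. The thiocyanate unit shows a C8-S1 bond order of 1.50 and an N2-C8 bond order of 2.43. The allyl carbons show a C5-C4 bond order of 1.44 and a C4-C9 bond order of 1.49.

Where does the charge sit meanwhile? Sulfur has a charge of 0.22 e on S1 at the reactant end of the path and a charge of -0.01 e on S1 at the transition state. Nitrogen has a charge of -0.23 e on N2 at the reactant end of the path and a charge of -0.30 e on N2 at the transition state.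

What remains is to put the bond orders on a common scale. N2-C9 has covered 26% of the way to its product bond order, while S1-C5 has covered 68% of the way to its product bond order. On average the two forming and breaking bonds stand at 47% of their change in bond order. The blind forecast that the transition state would be central holds: the saddle point is central.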